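`C/[N+:8]([CH2-:6])=[CH:9]\C#N.CN(C)C(=O)[CH:4]=[CH2:5]`

What has to be made and broken at C9-C5 and C6-C4 in `C/[N+:8]([CH2-:6])=[CH:9]\C#N.CN(C)C(=O)[CH:4]=[CH2:5]>>CN(C)C(=O)[C@H:4]1[CH2:6][N:8](C)[C@H:9](C#N)[CH2:5]1`?

As drawn, from left to right, this step is a 1,3-dipolar cycloaddition of an azomethine ylide to an alkene.

Which molecules stand on the left? The ylide is an open chain of C6, N8 and C9, with a negative formal charge on C6 and a positive one on N8. Its partner is an alkene, with its double bond between C5 and C4.

What sits at the reacting atoms? C6 is a methylene end of the ylide. N8 carries a methyl group. C9 carries one hydrogen and the cyano group. C5 is the methylene end of the alkene, and C4 carries one hydrogen and the dimethylamide group.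

Which bonds are new on the right? C9-C5 forms and joins the cyano-bearing carbon to the methylene end of the alkene. C6-C4 forms and joins the methylene end of the ylide to the carbon with the dimethylamide group.

Which bonds are gone? No pair of bonded atoms comes apart. C5-C4 drops to a single bond. The double bond at N8 is a single bond on the product side.

What stands on the right? It is one neutral molecule, with a five-membered ring of four carbons and one nitrogen. The ring nitrogen carries no formal charge. The cyano-bearing ring carbon and the amide-bearing ring carbon are each drawn with a fixed configuration.

Each reaction energy is taken between the separate, relaxed molecules of the two sides; one set of geometries, optimised at B3LYP-D3(BJ)/def2-SVP, serves both levels; the comparison is of electronic energies in the gas phase.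

From B3LYP-D3(BJ)/def2-SVP to B3LYP-D3(BJ)/def2-TZVP this step's reaction energy goes from -58.7 kcal/mol to -52.4 kcal/mol; the shift is +6.3 kcal/mol.

Over 449 counted steps of this class, the shift has a median of +6.7 kcal/mol, eight of ten from +5.9 kcal/mol to +8.0 kcal/mol; this step is among those counted and lies inside that span.

For a further step in this class, the reaction energy at B3LYP-D3(BJ)/def2-TZVP is estimated as the one at B3LYP-D3(BJ)/def2-SVP plus 6.7 kcal/mol; 1.3 kcal/mol is the margin (how far that span reaches from its median); the margin tells how well the one level can stand in for the other in this class, not how accurate either is.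

This step by the rule: -58.7 kcal/mol plus 6.7 kcal/mol comes to -52.0 kcal/mol, where B3LYP-D3(BJ)/def2-TZVP gives -52.4 kcal/mol, a gap of 0.4 kcal/mol, inside the margin. With the geometries unchanged, a better level, ωB97M-V/def2-TZVP, gives this step a reaction energy of -66.6 kcal/mol.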